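`[H]/N=C(\C)[N:5](C)[O:6][CH3:9]`

Notes to self on the methyl shift from O6 to N5. Start with the drawing. In every member N5 carries a methyl group, the methoxy oxygen O6, and one further group. O6 carries the methyl carbon C9. The reaction for the 1-iminoethyl member is `[H]/N=C(\C)[N:5](C)[O:6][CH3:9]>>[H]/N=C(\C)[N+:5](C)([O-:6])[CH3:9]`. C9-O6 breaks and C9-N5 forms in the same step, and as drawn N5 ends with a formal positive charge and O6 with a formal negative one. For the dimethylamino member the reacting atoms form a ring of three atoms at the transition state.

What varies is the group on N5, directly on a reacting atom. In `[H]/N=C(\C)[N:5](C)[O:6][CH3:9]` N5 is bonded to the carbon of a carbon-nitrogen double bond. In `[CH3:9][O:6][N:5](C)N(C)C` it is bonded to a second nitrogen that has two methyl groups. In `[CH3:9][O:6][N:5](C)C#N` it is bonded to the carbon of a nitrile. In `[CH3:9][O:6][N:5](C)C(C)(C)O` it is bonded to a saturated carbon that bears two methyl groups and a hydroxyl group. Grouping by what is drawn: two members have an unsaturated carbon on N5, one has a saturated carbon, one has a heteroatom.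

The blind reasoning, before any number. The forecaster reasoned that the lone pair on N5 pushes into C9 while positive charge builds on N5. It expected the barrier to depend on how available that lone pair would be and on how well the charge would be tolerated. The forecaster thought that the 2-hydroxypropan-2-yl group would donate to N5 as an alkyl group, and that its hydroxyl hydrogen could reach toward O6 and help further. The forecaster argued that the neighbouring lone pair of the dimethylamino group would push up the N5 lone pair and make it a better nucleophile, though that member would lack the hydroxyl help. The 1-iminoethyl group was expected to spread the N5 lone pair into its double bond and pull density away. The cyano group should do both of these most strongly, in the forecaster's view.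

Convention for what comes next: energies are given in electronic energy at ωB97M-V/def2-TZVP//B3LYP-D3(BJ)/def2-SVP in the gas phase, unless something else is named, and a barrier is counted from the minimum at the reactant end of the path. On the order of the four barriers, the blind forecast that the barriers would rise in the order the 2-hydroxypropan-2-yl member, the dimethylamino member, the 1-iminoethyl member and the cyano member holds as far as the calculation tells them apart: in rising order of the barrier in electronic energy above the minimum at the reactant end of the path at ωB97M-V/def2-TZVP//B3LYP-D3(BJ)/def2-SVP in the gas phase: the 2-hydroxypropan-2-yl member, 73.5 kcal/mol, and the dimethylamino member, 74.0 kcal/mol, about the same; the 1-iminoethyl member, 75.3 kcal/mol; the cyano member, 77.6 kcal/mol. The spread comes out as a range of 4.1 kcal/mol between the lowest and the highest value of the barrier in electronic energy above the minimum at the reactant end of the path at ωB97M-V/def2-TZVP//B3LYP-D3(BJ)/def2-SVP in the gas phase in the series.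

Geometry at the saddle point next. For the breaking bond the optimised structures stand in rising order of the length of C9-O6 at the transition state: the 2-hydroxypropan-2-yl member, 1.85 Å, and the 1-iminoethyl member, 1.87 Å, and the dimethylamino member, 1.87 Å, about the same; the cyano member, 1.93 Å. On position along the path, the transition state is central in all four members.

Now the reaction energies. The calculation has them in rising order of the reaction energy in electronic energy between the minima at the two ends of the path at ωB97M-V/def2-TZVP//B3LYP-D3(BJ)/def2-SVP in the gas phase: the 2-hydroxypropan-2-yl member, 12.1 kcal/mol, and the dimethylamino member, 13.0 kcal/mol, about the same; the 1-iminoethyl member, 18.3 kcal/mol; the cyano member, 26.6 kcal/mol. Does the reaction energy go along with the barrier here? Among the four members, in every pair that differs in both, the lower barrier in electronic energy above the minimum at the reactant end of the path at ωB97M-V/def2-TZVP//B3LYP-D3(BJ)/def2-SVP in the gas phase goes with the lower reaction energy between the minima at the two ends of the path.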